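`C/[CH:4]=[N+:9](/C)[O-:7].C/[CH:3]=[CH:8]/C(F)(F)F`

Notes for later. The bonds to make are C4-C3 and O7-C8, and the reaction as drawn is `C/[CH:4]=[N+:9](/C)[O-:7].C/[CH:3]=[CH:8]/C(F)(F)F>>C[C@@H:4]1[N:9](C)[O:7][C@@H:8](C(F)(F)F)[C@@H:3]1C`. No drawn bond breaks outright. C4-N9 drops to a single bond, and C3-C8 drops to a single bond. Each of those two is drawn double on the left and single on the right.

As drawn, from left to right, this step is a 1,3-dipolar cycloaddition of a nitrone to an alkene.

Reading the left side: C4 carries a methyl group and a hydrogen and is double-bonded to N9. N9 carries the formal positive charge, a methyl group of its own and O7, and O7 carries the formal negative charge. In the other partner, C3 carries a methyl group, C8 carries the trifluoromethyl group, and the double bond lies between them. So C4 is to meet the methyl-bearing alkene carbon, and O7 the carbon with the trifluoromethyl group.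

Reading the right side: the ring runs C4, N9, O7, C8, C3 and back to C4. That makes a five-membered ring with one nitrogen and one oxygen in it, and both formal charges are gone. N9-O7 is drawn single on both sides. Each of the ring carbons C3, C4 and C8 carries one hydrogen and one group, and all three are drawn as stereocentres.

The transition state in the calculation is the exo one, with the alkene's methyl group as the reference, and its reacting atoms form a ring of five atoms.

Conventions before any numbers: unless the sentence names something else, read every energy as electronic energy at B3LYP-D3(BJ)/def2-SVP in the gas phase and every barrier as measured from the complex of the two partners. Also, charges are IAO charges and bond orders are Wiberg bond orders in the IAO basis.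

Three things to settle on the way: the height of the barrier, the place of the transition state, and how far the forming bonds have come there.

Along the path the pairs to watch are C4 with C3 and O7 with C8. 26% of the way along the stretch of the path in which the bonds change, the electronic energy at B3LYP-D3(BJ)/def2-SVP in the gas phase lies 15.6 kcal/mol above the complex of the two partners; C4-C3 measures 2.52 Å (bond order 0.14), O7-C8 measures 2.35 Å (0.13).

How high is the barrier for closing C4-C3 and O7-C8? The calculation gives a barrier that comes to 20.6 kcal/mol above the complex of the two partners, in electronic energy at B3LYP-D3(BJ)/def2-SVP in the gas phase. Beside it stands a barrier that comes to 24.0 kcal/mol above the complex of the two partners, in electronic energy at ωB97M-V/def2-TZVP//B3LYP-D3(BJ)/def2-SVP in the gas phase.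

Where on the path does this transition state lie? The transition state comes at 50% of the stretch of the path in which the bonds change.

How far have C4-C3 and O7-C8 come there, early or late? Early or late is judged here by the bond orders: on average the two forming bonds have come 39% of their way at the transition state (early under 40%, late over 60%), which makes it early; the place on the way, in per cent of the stretch, is a second measure. The path runs in one stage.

Now the same two bonds, C4-C3 and O7-C8, on the descent. 96% of the way along the stretch of the path in which the bonds change, the electronic energy at B3LYP-D3(BJ)/def2-SVP in the gas phase lies 6.5 kcal/mol below the complex of the two partners; C4-C3 measures 1.62 Å (bond order 0.92), O7-C8 measures 1.61 Å (0.85). From the point at 96% of that stretch the energy has 12.0 kcal/mol yet to fall to the minimum at the product end of the path. The step carries a -18.5 kcal/mol reaction energy between the minima at the two ends of the path, in electronic energy at B3LYP-D3(BJ)/def2-SVP in the gas phase.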